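Here is the problem as it is set. We take the reaction `C[NH:6][C:4](C)(C)[CH3:9].CC[CH:3]=[O:2]>>C[C:4](C)=[CH2:9].CC[CH:3]([OH:2])[NH:6]C` and ask two things: how high is the barrier, and which of the two forming bonds, N6-C3 or H9-O2, is further along at the transition state? The convention for the answer is this one. Bond orders (Wiberg, IAO basis) and IAO charges are ours, at B3LYP-D3(BJ)/def2-SVP on the geometries of the RGD1 data set. The saddle point and the energies are that set's own: electronic energies at B3LYP-D3/TZVP in the gas phase, each side as the set optimised it, each molecule on its own. The set assigned the saddle point to this reaction with a trained classifier, and it reports no path followed from it at a DFT level.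

We begin with the structures. In the reactant amine `C[NH:6][C:4](C)(C)[CH3:9]`, N6 sits on the quaternary carbon C4, and C9 is one of the methyl carbons on C4, carrying H9. The aldehyde `CC[CH:3]=[O:2]` offers C3 and O2. In the products, N6-C3 forms and H9-O2 forms, while C9-H9 breaks and C4-N6 breaks. C3-O2 drops to a single bond, and C4-C9 rises to a double bond. The six reacting atoms make a ring at the saddle point.

What would one say with no computer at hand? The forecaster reasoned that the two bonds to be broken are both strong. It thought that the two new bonds would not make up for them at the saddle point, so it expected a high barrier. The forecaster argued that the alkyl groups on C4 should help the alkene to develop, and it guessed that the carbon-nitrogen bond would be partly broken there. The forecaster pictured the hydrogen roughly between its carbon and the oxygen, with a moderate stretch expected for its old bond.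

Now the energies. The calculation gives a barrier above the separate reactants that comes to 46.8 kcal/mol. The blind forecast of 49.0 kcal/mol for the barrier came out 2.2 kcal/mol too high. The two sides differ by a 5.7 kcal/mol reaction energy, and the way back has a reverse barrier above the separate products that comes to 41.1 kcal/mol.

Next the breaking bonds. The optimised saddle point has a C9-H9 distance of 1.30 Å at the transition state and a C4-N6 distance of 2.02 Å. On the hydrogen's old bond: the forecast of 1.40 Å for C9-H9 came out 0.10 Å too long, which counts as a hit. For the bond from nitrogen to the quaternary carbon, the forecast of 2.05 Å for C4-N6 came out 0.03 Å too long, which counts as a hit.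

That leaves the two forming bonds. In shares of change, N6-C3 stands at 84% of its change in bond order, and H9-O2 stands at 42% of its change in bond order.

In short: a barrier of 46.8 kcal/mol above the separate reactants at B3LYP-D3/TZVP; N6-C3 further along than H9-O2 at the transition state.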